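`Clc1ccc([N:9]=[N+:4]=[N-:2])cc1.C[CH:5]=[CH2:8]`

What I have to make is N9-C8 and N2-C5, in `Clc1ccc([N:9]=[N+:4]=[N-:2])cc1.C[CH:5]=[CH2:8]>>C[C@@H:5]1[N:2]=[N:4][N:9](c2ccc(Cl)cc2)[CH2:8]1`. No bond breaks as drawn. C8-C5 drops to a single bond, and N9-N4 drops to a single bond. N2-N4 is drawn double on both sides of the arrow. As drawn, from left to right, this step is a 1,3-dipolar cycloaddition of an azide to an alkene.

Let me read the partners. In the azide `[N-:2]=[N+:4]=[N:9]c1ccc(Cl)cc1` the chain runs N9, N4, N2. N4 is the central atom and carries the formal plus charge. N2 is the terminal atom and carries the formal minus charge. N9 bears the benzene ring, and the chlorine sits para to it. In the alkene `[CH2:8]=[CH:5]C`, C8 is the methylene end and C5 carries the methyl group. So the aryl-bearing nitrogen goes to the methylene end, and the terminal nitrogen goes to the carbon with the methyl group. Both formal charges are gone in the product `C[C@H:5]1[CH2:8][N:9](c2ccc(Cl)cc2)[N:4]=[N:2]1`, which holds a five-membered ring. I walk around it: C5, N2, N4, N9, C8, and back to C5. C5 now carries the methyl group, a hydrogen, N2 and C8. N9 keeps the benzene ring.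

That is all the drawing tells me. Now I fix my yardsticks. Throughout, energies are given in electronic energy at B3LYP-D3(BJ)/def2-SVP in the gas phase and a barrier is counted from the complex of the two partners, unless something else is named. For the bonds, by bond order is meant the Wiberg bond order in the IAO basis.

I follow the path from the reactant end. The thing I want to locate is its summit. Where does the transition state lie? The transition state lies at 44% of the stretch of the path in which the bonds change. How high is that summit? The calculation gives a barrier of 18.9 kcal/mol above the complex of the two partners, in electronic energy at B3LYP-D3(BJ)/def2-SVP in the gas phase. Beside it stands a barrier of 23.8 kcal/mol above the complex of the two partners, in electronic energy at ωB97M-V/def2-TZVP//B3LYP-D3(BJ)/def2-SVP in the gas phase. How far have N9-C8 and N2-C5 come at that point? Early or late is judged here by the bond orders: on average the two forming bonds have come 35% of their way at the transition state (early under 40%, late over 60%), which makes it early; the place on the way, in per cent of the stretch, is a second measure. I note that and walk on. Along the path the bonds change in one stage.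

Next I look at N9 and C8, and at N2 and C5. How long are N9-C8 and N2-C5 past the transition state? 50% into the stretch of the path in which the bonds change, the electronic energy at B3LYP-D3(BJ)/def2-SVP in the gas phase stands at 18.5 kcal/mol above the complex of the two partners; N9-C8 is 2.11 Å long (bond order 0.39), N2-C5 is 2.05 Å long (0.45). Now the same two bonds again, N9-C8 and N2-C5. What do they look like close to the far edge of the stretch? 98% into that stretch the energy stands at -13.3 kcal/mol; N9-C8 is 1.61 Å long (bond order 0.90), N2-C5 is 1.55 Å long (0.94). The path goes on beyond the point at 98% of that stretch: the energy there is still 10.9 kcal/mol above the minimum at the product end of the path. For the whole step I note a reaction energy of -24.2 kcal/mol between the minima at the two ends of the path, in electronic energy at B3LYP-D3(BJ)/def2-SVP in the gas phase.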